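`CCC[N-:3]/[N+:8](C)=[N:7]/C.FC(F)(F)[C:6]#[CH:5]>>CCC[N:3]1[N:8](C)[N:7](C)[CH:5]=[C:6]1C(F)(F)F`

`C/[N:7]=[N+:8](\C)[N-:3]c1ccccc1.FC(F)(F)[C:6]#[CH:5]>>C[N:7]1[N:8](C)[N:3](c2ccccc2)[C:6](C(F)(F)F)=[CH:5]1`

The two reactions shown share their class: either one, taken from left to right as drawn, is a 1,3-dipolar cycloaddition of an azimine to an alkyne.

Same in both: the alkyne on the left, a C5-C6 triple bond with a hydrogen on C5 and the trifluoromethyl group on C6, and the azimine beside it, a chain of N3, N8 and N7 with one methyl group on N8 and another on N7. The formal charges on the left sit on that chain: minus on N3, plus on N8, with N7 double-bonded to N8. Each left-hand side is two molecules. Each right-hand side is one molecule, a five-membered ring of N3, N8, N7, C5 and C6, with no formal charges.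

New bonds, the same for both members: N7-C5 forms and N3-C6 forms, and these two close the ring. N7-N8 drops to a single bond. C5-C6 is a triple bond on the left and a double bond on the right. No bond between two atoms is gone outright.

The one changed group sits on N3: a propyl group in the propyl member, a phenyl group in the phenyl member. On the left-hand side it is directly on an atom whose bonds change, the negatively charged end of the chain. On the right-hand side it is on that same N3, now a ring atom bonded to N8 and C6, and the trifluoromethyl group is on the neighbouring ring atom C6.

A difference of 1.0 kcal/mol or less is too close to call; above that, the lower reaction energy is the more negative or less positive one; the structures of reactants and products were optimised once, at B3LYP-D3(BJ)/def2-SVP, and their harmonic frequencies come from that level too; either member's reaction energy is a difference between the separate, relaxed molecules of the two sides: right-hand side less left-hand side; the level B3LYP-D3(BJ)/def2-SVP and the gas phase are common to the four reaction energies; in the free energies the temperature is 298.15 K and each molecule is an ideal gas at 1 atm; two molecules end as one in both reactions: translation and rotation are given up for vibration, a loss of entropy that the free energy counts and the electronic energy does not.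

The propyl member has a reaction energy of -61.9 kcal/mol in electronic energy, the phenyl member one of -70.8 kcal/mol; the difference comes to 8.9 kcal/mol, and the lower value belongs to the phenyl member.

Taken in free energy, the reaction energy is -45.3 kcal/mol in the propyl member's case and -53.7 kcal/mol in the phenyl member's, so that the phenyl member lies 8.4 kcal/mol lower.

Subtracting the propyl member's reaction energy from the phenyl member's gives the energy of a formal exchange: the phenyl member's reaction forwards, the propyl member's backwards.

On going from electronic energy to free energy the reaction energy of the propyl member shifts by +16.6 kcal/mol, the one of the phenyl member by +17.1 kcal/mol; the difference between the two changes by 0.5 kcal/mol, from -8.9 kcal/mol to -8.4 kcal/mol.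

The count for this class covers 570 pairs built from 377 reactions: a pair's difference changes by a median of 0.7 kcal/mol, against 17.1 kcal/mol for a reaction energy alone, both as sizes; in eight pairs out of ten the change is 1.3 kcal/mol or less; of 447 pairs with a lower member in electronic energy, that member is still the lower in free energy in 418, the other one in 1, and the call is too close in 28; this pair is part of that count.

Given a further pair from this class, take the difference in free energy to be its value in electronic energy: within 1.3 kcal/mol of that value eight times out of ten; in 418 of the 447 ranked pairs the lower member stays the same; single reaction energies are shifted at least twice as much, 17.1 kcal/mol against 0.7 kcal/mol in the median; agreement between the two settings is counted; the accuracy of the harmonic treatment is a separate matter.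

The rule, applied to this pair, misses by 0.5 kcal/mol, within the 1.3 kcal/mol allowed; the phenyl member stays the lower member, in electronic energy and in free energy.

How often such an estimate holds was counted on some computed cases of the class; for further cases it may hold less often.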